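Two bonds are at stake in `C[Si](C)(C)CO[C:3]([N:9](C)[SiH3:1])=[O:2]>>C[Si](C)(C)CO/[C:3](=[N:9]\C)[O:2][SiH3:1]`: Si1-O2 has to form and Si1-N9 has to break. In the reactant the silyl group sits on N9, which also carries a methyl group and C3. C3 holds O2 as a carbonyl oxygen, along with a further oxygen that leads through a methylene group to the trimethylsilyl group. In the same step, N9-C3 rises to a double bond and C3-O2 drops to a single bond. As drawn, from left to right, this step is a 1,3-shift of a silyl group from nitrogen to oxygen.

The saddle point and the minima on both sides were optimised at B3LYP-D3(BJ)/def2-SVP in the gas phase, and every other level here is a single point on those geometries. As someone who makes molecules, I have three plain questions. How high is the barrier for this silyl group at the geometry's own level? What do the other levels give on those structures? How far does each of them stand from the geometry's own number?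

From here on, energies are given in electronic energy at B3LYP-D3(BJ)/def2-SVP in the gas phase, unless something else is named, and a barrier is counted from the reactant at its lowest located minimum. To carry the silyl group from N9 over to O2, the calculation finds a barrier of 19.7 kcal/mol in electronic energy above the reactant at its lowest located minimum at B3LYP-D3(BJ)/def2-SVP in the gas phase.

The opening single point comes out at a barrier of 17.9 kcal/mol in electronic energy above the reactant at its lowest located minimum at B3LYP/6-31G(d)//B3LYP-D3(BJ)/def2-SVP in the gas phase. Changing the basis set alone gives a barrier of 19.0 kcal/mol in electronic energy above the reactant at its lowest located minimum at B3LYP-D3(BJ)/def2-TZVP//B3LYP-D3(BJ)/def2-SVP in the gas phase. A different functional on the original basis set brings a barrier of 18.0 kcal/mol in electronic energy above the reactant at its lowest located minimum at PBE0-D3(BJ)/def2-SVP//B3LYP-D3(BJ)/def2-SVP in the gas phase. Another functional then enters with two basis sets of its own. On the one, the saddle point stands at a barrier of 21.0 kcal/mol in electronic energy above the reactant at its lowest located minimum at ωB97X-D/6-311+G(d,p)//B3LYP-D3(BJ)/def2-SVP in the gas phase. On the other, the saddle point stands at a barrier of 18.5 kcal/mol in electronic energy above the reactant at its lowest located minimum at ωB97X-D/def2-TZVP//B3LYP-D3(BJ)/def2-SVP in the gas phase.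

Now the two ends of the step, with the silyl group on N9 and then on O2. Between them lies a reaction energy of 13.3 kcal/mol in electronic energy between the separate, relaxed molecules of the two sides at B3LYP-D3(BJ)/def2-SVP in the gas phase. The single points, in the same order, start with a reaction energy of 11.8 kcal/mol in electronic energy between the separate, relaxed molecules of the two sides at B3LYP/6-31G(d)//B3LYP-D3(BJ)/def2-SVP in the gas phase, and next comes a reaction energy of 11.5 kcal/mol in electronic energy between the separate, relaxed molecules of the two sides at B3LYP-D3(BJ)/def2-TZVP//B3LYP-D3(BJ)/def2-SVP in the gas phase. The different functional gives a reaction energy of 14.5 kcal/mol in electronic energy between the separate, relaxed molecules of the two sides at PBE0-D3(BJ)/def2-SVP//B3LYP-D3(BJ)/def2-SVP in the gas phase. The remaining two are a reaction energy of 14.7 kcal/mol in electronic energy between the separate, relaxed molecules of the two sides at ωB97X-D/6-311+G(d,p)//B3LYP-D3(BJ)/def2-SVP in the gas phase and a reaction energy of 12.6 kcal/mol in electronic energy between the separate, relaxed molecules of the two sides at ωB97X-D/def2-TZVP//B3LYP-D3(BJ)/def2-SVP in the gas phase.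

That leaves the barrier at each level set against the geometry's own number, taken in the same order. For the opening single point, in electronic energy in the gas phase, the change from B3LYP-D3(BJ)/def2-SVP to B3LYP/6-31G(d)//B3LYP-D3(BJ)/def2-SVP lowers the barrier, counted from the reactant at its lowest located minimum, by 1.8 kcal/mol. For the change of basis set, in electronic energy in the gas phase, the change from B3LYP-D3(BJ)/def2-SVP to B3LYP-D3(BJ)/def2-TZVP//B3LYP-D3(BJ)/def2-SVP moves the barrier, counted from the reactant at its lowest located minimum, by 0.7 kcal/mol, which counts as about the same. With the different functional, in electronic energy in the gas phase, the change from B3LYP-D3(BJ)/def2-SVP to PBE0-D3(BJ)/def2-SVP//B3LYP-D3(BJ)/def2-SVP lowers the barrier, counted from the reactant at its lowest located minimum, by 1.7 kcal/mol. For the remaining functional on its one basis set, in electronic energy in the gas phase, the change from B3LYP-D3(BJ)/def2-SVP to ωB97X-D/6-311+G(d,p)//B3LYP-D3(BJ)/def2-SVP raises the barrier, counted from the reactant at its lowest located minimum, by 1.3 kcal/mol. On its other basis set, in electronic energy in the gas phase, the change from B3LYP-D3(BJ)/def2-SVP to ωB97X-D/def2-TZVP//B3LYP-D3(BJ)/def2-SVP lowers the barrier, counted from the reactant at its lowest located minimum, by 1.3 kcal/mol.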